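How far is the barrier of a step like this one corrected, which way does the correction run, and what margin do I keep on the next step of the same sort?

Start from the bonds to be made and broken, read off the labels of the reaction as drawn, `C[C:9](=O)/[C:2]([OH:4])=[C:7](\C)N>>[H]/[O+:4]=[C-:2]\[C:7](C)(N)[C:9](C)=O`: C9-C7 forms and C2-C9 breaks. The steps of one class all share one pattern of changing bonds between the same elements; in this step a carbon-carbon bond forms, a carbon-carbon bond breaks, a carbon-oxygen single bond becomes a double bond and a carbon-carbon double bond becomes a single bond; the members are steps that start from one molecule, taken from a public data set and computed anew. The sorting looks at the changing bonds and at which of them share an atom, at nothing beyond in the molecule; the members hold up to 10 non-hydrogen atoms.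

Now look at the molecule on the left. It is an open chain of five carbons. Its middle carbon, C2, carries a hydroxyl group, O4 with its hydrogen, and is bonded to C9 on one side and by a double bond to C7 on the other. C9 is the carbonyl carbon of an acetyl group: it holds a doubly bonded oxygen and a methyl group. C7 carries a methyl group and an amino group. In the product the acetyl group stands on C7, which now has four single bonds: to C2, to C9, to its methyl group and to its amino group. C2-C7 drops to a single bond and C2-O4 rises to a double bond. C2 has two neighbours, C7 and O4, and bears a formal negative charge, while O4 bears a formal positive charge and its hydrogen. At the saddle point three of the four labelled atoms form a ring, and the other labelled atom lies outside it.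

Measured from the minimum at the reactant end of the path, the two barriers share one level, B3LYP-D3(BJ)/def2-SVP, which also gave geometries and harmonic frequencies; the gas counts as ideal, 1 atm, 298.15 K; in this class one molecule passes through the saddle point. Three terms lead from the electronic barrier to the free energy of activation: zero-point energy, thermal enthalpy, and minus the temperature times the entropy, each as a change. A correction of -0.4 kcal/mol leads from this step's barrier of 70.0 kcal/mol in electronic energy to 69.6 kcal/mol in free energy. -1.3 kcal/mol is the median correction over 65 of the class's steps, and -2.2 kcal/mol to -0.6 kcal/mol holds four in five of them; the step told here lies over that range. With only the electronic barrier of a further step in hand: take off 1.3 kcal/mol, keep 0.9 kcal/mol as margin; at least four of five counted steps lay inside. On this step the rule predicts 68.7 kcal/mol, the calculation finds 69.6 kcal/mol, 0.9 kcal/mol away, inside the margin; the margin is the greater distance from the median to an end of the range, so a step past the end nearer the median may still fall inside it.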